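`C[C@@]1(C2CC2)C[C@H:9]2[CH:1]=[CH:3][C@@H:5]1[C:7](=O)[O:4]2`

Look at the drawing and start with C5: it carries the carbonyl carbon C7 and stands next to a quaternary carbon with a methyl and a cyclopropyl group. C9 carries the ring oxygen O4 and a methylene group, which links it to that quaternary carbon. Between C5 and C9 you find the double bond of C1 and C3. O4 and C7 therefore form a bridge across the six-membered carbon ring.

What happens to this frame? Here is the step: `C[C@@]1(C2CC2)C[C@H:9]2[CH:1]=[CH:3][C@@H:5]1[C:7](=O)[O:4]2>>O=[C:7]=[O:4].C[C@@]1(C2CC2)C[CH:9]=[CH:1][CH:3]=[CH:5]1`

The step drawn here, read from left to right, is a retro-Diels-Alder loss of carbon dioxide from the bicyclic adduct of a 2-pyrone and an alkene.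

You can read the changes off the two sides. C5-C7 breaks and C9-O4 breaks. O4-C7 gains double-bond character, C3-C1 drops to a single bond, and C5-C3 and C1-C9 each rise to a double bond.

What might you predict from this alone? The forecaster reasoned that the two carbon-oxygen double bonds of carbon dioxide and the conjugation of the diene would pay for what breaks, so the products should lie well below the reactant. It reasoned that the carbon-oxygen bond at C9 would stretch ahead of the other bond and that the developing carbonyl would keep the barrier well below a simple bond dissociation.

Now for the climb itself. The level is ωB97M-V/def2-TZVP//B3LYP-D3(BJ)/def2-SVP in the gas phase, the energies are given in electronic energy and a barrier is counted from the reactant at its lowest located minimum, unless something else is named. The calculation finds a 38.3 kcal/mol barrier at ωB97M-V/def2-TZVP//B3LYP-D3(BJ)/def2-SVP in the gas phase, in electronic energy, above the reactant at its lowest located minimum. The blind forecast of 30.0 kcal/mol for the barrier in electronic energy above the reactant at its lowest located minimum at ωB97M-V/def2-TZVP//B3LYP-D3(BJ)/def2-SVP in the gas phase was 8.3 kcal/mol too low.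

Is that the only barrier you can quote for this saddle point? Take the kinds of energy in turn. The next rung is a 35.8 kcal/mol barrier at ωB97M-V/def2-TZVP//B3LYP-D3(BJ)/def2-SVP in the gas phase, in electronic energy with zero-point energy, above the reactant at its lowest located minimum. Then comes a 36.1 kcal/mol barrier at ωB97M-V/def2-TZVP//B3LYP-D3(BJ)/def2-SVP in the gas phase, in enthalpy, above the reactant at its lowest located minimum. The step after that is a 35.3 kcal/mol barrier at ωB97M-V/def2-TZVP//B3LYP-D3(BJ)/def2-SVP in the gas phase, in free energy (harmonic, 1 atm), above the reactant at its lowest located minimum.

What does the treatment of low modes after Grimme do? It places each vibration's entropy between that of a harmonic oscillator and that of a free rotor, the softer vibrations nearer the rotor. With that treatment you have a 35.4 kcal/mol barrier at ωB97M-V/def2-TZVP//B3LYP-D3(BJ)/def2-SVP in the gas phase, in free energy (low modes after Grimme, 1 atm), above the reactant at its lowest located minimum. The other standard state gives a 35.3 kcal/mol barrier at ωB97M-V/def2-TZVP//B3LYP-D3(BJ)/def2-SVP in the gas phase, in free energy (harmonic, 1 M), above the reactant at its lowest located minimum and a 35.4 kcal/mol barrier at ωB97M-V/def2-TZVP//B3LYP-D3(BJ)/def2-SVP in the gas phase, in free energy (low modes after Grimme, 1 M), above the reactant at its lowest located minimum.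

And where does the count begin? The path has a starting point of its own, and that zero gives a 38.3 kcal/mol barrier at ωB97M-V/def2-TZVP//B3LYP-D3(BJ)/def2-SVP in the gas phase, in electronic energy, above the minimum at the reactant end of the path.

Where does the step lead? The step has a -7.1 kcal/mol reaction energy at B3LYP-D3(BJ)/def2-SVP in the gas phase, in electronic energy, between the minima at the two ends of the path. It also has a -3.8 kcal/mol reaction energy at ωB97M-V/def2-TZVP//B3LYP-D3(BJ)/def2-SVP in the gas phase, in electronic energy, between the minima at the two ends of the path. The step shows a -1.0 kcal/mol reaction energy at ωB97M-V/def2-TZVP//B3LYP-D3(BJ)/def2-SVP in the gas phase, in electronic energy, between the separate, relaxed molecules of the two sides. The blind forecast of -25.0 kcal/mol for the reaction energy in electronic energy between the separate, relaxed molecules of the two sides at ωB97M-V/def2-TZVP//B3LYP-D3(BJ)/def2-SVP in the gas phase was 24.0 kcal/mol too low.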